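Bonds to account for in `C[Si:1](C)(C)[N:6](c1ccoc1)[CH:8]=[O:4]>>C[Si:1](C)(C)[O:4]/[CH:8]=[N:6]/c1ccoc1`: Si1-O4 forms and Si1-N6 breaks. The step drawn here, read from left to right, is a 1,3-shift of a silyl group from nitrogen to oxygen.

Start on the left, with the reactant `C[Si:1](C)(C)[N:6]([CH:8]=[O:4])c1ccoc1`. It is a formamide whose nitrogen, N6, carries three groups: the silicon Si1, the formyl carbon C8 and a furan ring. C8 holds one hydrogen and is double-bonded to O4. O4 has no other bond in this structure. Si1 bears three methyl groups, and N6 is its fourth neighbour. The furan ring has five atoms, four carbons and one oxygen. The nitrogen is attached to one of the ring carbons, and that carbon is no neighbour of the ring oxygen: one further ring carbon stands between them.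

Now the right side, the product `C[Si:1](C)(C)[O:4]/[CH:8]=[N:6]/c1ccoc1`. Si1 keeps its three methyl groups and has O4 as its fourth neighbour. O4 is singly bonded to C8. C8 still holds its hydrogen and is double-bonded to N6. N6 keeps the furan ring. Both drawings contain the same atoms, so the two structures are isomers.

Counting neighbours helps me keep this straight. O4 starts with one neighbour, C8, and ends with two, C8 and Si1. N6 starts with three neighbours, Si1, C8 and a ring carbon, and ends with two, C8 and that ring carbon.

Two further bonds change in the drawing, both at C8. N6-C8 rises to a double bond. C8-O4 drops to a single bond. N6 and O4 are bonded to C8 on both sides, so the chain of N6, C8 and O4 stays connected throughout, and silicon is the only atom that changes partners. The methyl groups and the furan ring are drawn alike on both sides.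

Inventory at the reacting atoms, for later: three methyl groups on Si1, the furan ring on N6, one hydrogen on C8, and nothing on O4 beyond its bonds to C8 and Si1.

How far a bond has come means the share that it has made of its change in Wiberg bond order between the path's two ends; energies are electronic, at B3LYP-D3(BJ)/def2-SVP, in the gas phase, counted from the minimum at the reactant end of the path. The step has a barrier of 20.6 kcal/mol and a reaction energy of +2.3 kcal/mol. At the saddle point Si1-O4 measures 2.06 Å (bond order 0.36) and Si1-N6 measures 2.07 Å (bond order 0.44). At the saddle point the two forming and breaking bonds have come 46% of their way on the mean; its class, 162 steps computed alike, has a median of 52%, with eight of ten from 48% to 54%: this step lies under the lower end of that span. Up to a reaction energy of +4.6 kcal/mol, their median, these steps make up the less uphill half, with saddle points at a median of 50%; the other half at 53%: 3 points apart, the less uphill half the less far along, but step by step the tie is weak (a correlation of +0.47 between reaction energy and progress; under +0.50): in this class the two halves do not part clearly; this step is of the less uphill half. Its class beside two others computed alike, in the order of their median reaction energies; each gives that median and the median of how far the bonds have come at the saddle points: a 1,2-shift of hydrogen in a singlet carbene, 127 steps: -55.2 kcal/mol, 48%; a Claisen-type [3,3]-sigmatropic rearrangement of an allyl vinyl or allyl aryl ether, sulfide or amine, 2,211 steps: -16.3 kcal/mol, 44%; this step's class, 162 steps: +4.6 kcal/mol, 52%. Eight of ten or more of the steps of this step's class keep within 4 points of its median; allow for as much on a next step of the class.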